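I start with what is drawn. The reactant is `CC(O)(O)[CH:3](C)[N+:4]#[C-:2]`. C3 is a carbon with one hydrogen. It carries a methyl group, and it carries a carbon that holds a methyl group and two hydroxyl groups. Its fourth partner is N4, the nitrogen of an isocyano group. N4 has a formal positive charge. C2, the terminal carbon, has a formal negative charge and is bonded to N4 alone.

Now the product, `CC(O)(O)[CH:3](C)[C:2]#[N:4]`. The same two atoms are still triply bonded to each other. The unit has turned round. C3 now holds C2, and N4 is the terminal atom. The formal charges are gone. The methyl group, the hydrogen and the carbon with the two hydroxyl groups stay on C3 as they were.

So the bookkeeping is short. C3-N4 breaks. C3-C2 forms. Nothing else in the drawing changes.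

What do I want to know? How high is the barrier? Where on the path does the transition state lie? How does C3 stand between its two partners as the unit swings over? Does the path run through in one go?

I fix the conventions, then I walk. On the language for bonds, bond orders are Wiberg bond orders in the IAO basis and charges are IAO charges. On the energies, energies are given in electronic energy at B3LYP-D3(BJ)/def2-SVP in the gas phase, unless something else is named, and a barrier is counted from the minimum at the reactant end of the path.

I begin in the middle of the stretch. There I look at C3 and its two distances, one to N4 and one to C2. The calculation finds that at 51% of the stretch of the path in which the bonds change the electronic energy at B3LYP-D3(BJ)/def2-SVP in the gas phase is 39.4 kcal/mol above the minimum at the reactant end of the path, with C3-C2 at 1.98 Å (bond order 0.35), C3-N4 at 1.85 Å (0.52).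

That raises the question of the halfway marks of the two bonds. For the bond to nitrogen, C3-N4 is half changed at 52% of the stretch of the path in which the bonds change. For the bond to carbon, C3-C2 is half changed at 66% of that stretch.

Next question: where is the top? On the computed path the transition state comes at 64% of that stretch. As for its character, judged by how far the bond changes have come, the transition state is central.

And the height? The saddle point stands for a barrier in electronic energy above the minimum at the reactant end of the path at B3LYP-D3(BJ)/def2-SVP in the gas phase that comes to 42.9 kcal/mol. A second level on the same geometry yields a barrier in electronic energy above the minimum at the reactant end of the path at ωB97M-V/def2-TZVP//B3LYP-D3(BJ)/def2-SVP in the gas phase that comes to 38.7 kcal/mol.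

Is there a resting place anywhere between the two ends? As for the shape, the path runs in one stage.

I go on past the top to the product end. What I look at there is again C3, now with C2 as its neighbour and N4 turned outward. How long is the new bond there, and what is left between C3 and N4? Close to the end, at 99% of the stretch of the path in which the bonds change the electronic energy at B3LYP-D3(BJ)/def2-SVP in the gas phase is 15.7 kcal/mol above the minimum at the reactant end of the path, with C3-C2 at 1.58 Å (bond order 0.95), C3-N4 at 2.30 Å (0.05).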